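The ethyl member: `CC[C@@H]1[C@@H](C=O)[C@H:9]2[N:4]=[N:3][C@@H:6]1[CH:5]=[N:2]2>>CC[C@@H]1[C@@H](C=O)[CH:9]=[N:2][CH:5]=[CH:6]1.[N:3]#[N:4]`. The methoxy member: `CO[C@@H]1[C@@H](C=O)[C@H:9]2[N:4]=[N:3][C@@H:6]1[CH:5]=[N:2]2>>CO[C@@H]1[C@@H](C=O)[CH:9]=[N:2][CH:5]=[CH:6]1.[N:3]#[N:4]`. Taken from left to right as drawn, each of the two reactions is a retro-Diels-Alder loss of dinitrogen from the bridged adduct of an azine and an alkene or allene.

Read the two drawings side by side and the same skeleton stands on the left of each. In the ethyl member and the methoxy member alike, the left-hand side is one bridged molecule with C9 and C6 as its bridgeheads. Three bridges join them: N4 and N3 with a double bond between them, N2 and C5 with another double bond, and two ring carbons that carry no label. C9 is bonded to N4 and N2; C6 is bonded to N3 and C5. The right-hand side of each reaction is two molecules: dinitrogen, and a six-membered ring with one nitrogen in it. Two bonds are gone, C6-N3 and N4-C9. N3-N4 rises to a triple bond. C9-N2 rises to a double bond, C6-C5 rises to a double bond, and N2-C5 drops to a single bond. One group is changed: an ethyl group in the ethyl member, a methoxy group in the methoxy member. On both sides it stands on the unlabelled ring carbon bonded to C6. That places it on no atom whose bonds change, but right next to one.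

Both reaction energies are defined alike: the difference between the separate, relaxed molecules of the two sides, with the left-hand side subtracted; structures are not part of the comparison: reactants and products are the gas-phase ones in both media; the level B3LYP-D3(BJ)/def2-SVP and electronic energy are common to the four reaction energies; reaction energies are ranked with their signs, the more negative being the lower, and not ranked at 1.0 kcal/mol or less apart. The reaction energies in the gas phase are -28.3 kcal/mol (the ethyl member) and -29.0 kcal/mol (the methoxy member): a difference of 0.7 kcal/mol, too close to call. For the reaction energy in a conductor-like polarizable continuum model of acetonitrile the calculation returns -25.6 kcal/mol for the ethyl member and -26.9 kcal/mol for the methoxy member; the methoxy member's reaction energy is the lower of the two, by 1.3 kcal/mol. Run the methoxy member's reaction forwards and the ethyl member's backwards, on paper: the energy of that exchange is the methoxy member's reaction energy less the ethyl member's. From the gas phase to the conductor-like model of acetonitrile, +2.7 kcal/mol is the shift of the ethyl member's reaction energy and +2.1 kcal/mol that of the methoxy member's; that takes the difference from -0.7 kcal/mol to -1.3 kcal/mol: a change of 0.6 kcal/mol. For this class the count runs over 416 pairs, which draw on 385 reactions: a reaction energy shifts by 2.4 kcal/mol in the median, a difference by 0.3 kcal/mol (sizes only); eight in ten differences change by 0.7 kcal/mol at most; 191 pairs can be ranked in the gas phase, and in the conductor-like model of acetonitrile the ranking is unchanged in 157, reversed in none and lost, as too close, in 34; this pair is one of the pairs counted for the class. Looking ahead to the next pair of this class, estimate the difference in the conductor-like model of acetonitrile by the one in the gas phase; eight times out of ten the two lie within 0.7 kcal/mol; of the 191 ranked pairs the ranking survives in 157; for a single reaction energy the median shift is 2.4 kcal/mol: at least twice a difference's 0.3 kcal/mol; what is measured is the change of medium, not the error of the continuum model. This pair's own difference changes by 0.6 kcal/mol between the two settings, within the rule's 0.7 kcal/mol; and a ranking is possible in the conductor-like model of acetonitrile (the methoxy member lower) but not in the gas phase.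

How often such an estimate holds was counted on some computed cases of the class; for further cases it may hold less often.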